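`CC[C:5]#[N:6].CC(C)[NH:3][OH:7]`

Before any number is trusted, the bookkeeping has to be right. Two bonds form: N3-C5 and H7-N6. One bond breaks: O7-H7. The reaction is `CC[C:5]#[N:6].CC(C)[NH:3][OH:7]>>CC/[C:5](=[N:6]/[H])[N@H+:3](C(C)C)[O-:7]`.

The nitrile `CC[C:5]#[N:6]` carries the triple bond between C5 and N6. The hydroxylamine `CC(C)[NH:3][OH:7]` has N3 bonded to an isopropyl group, to a hydrogen and to O7, and O7 holds H7. In the product `CC/[C:5](=[N:6]/[H])[N@H+:3](C(C)C)[O-:7]` N3 is bonded to C5 and drawn with a positive formal charge, O7 is drawn with a negative one, and the former H7 sits on N6. C5-N6 drops to a double bond.

The drawings give the start and the end, and nothing between them. What has to be known? Where do the atoms stand at the reactant end of the stretch in which the bonds change? Where on that stretch does the transition state lie? Does H7 leave O7 and reach N6 in one motion, or in two? How high is the barrier, and how far does the answer depend on the method?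

Two conventions come before any value. On the measures of bonding, the bond orders are of Wiberg's kind, in the IAO basis and the charges are IAO charges. On the energies, energies are given in electronic energy at B3LYP-D3(BJ)/def2-SVP in the gas phase, unless something else is named, and a barrier is counted from the complex of the two partners.

Now the reactant end. What matters there is the distance between N3 and C5, and whether H7 still belongs to O7. The calculation finds that at 2% of the stretch of the path in which the bonds change the electronic energy at B3LYP-D3(BJ)/def2-SVP in the gas phase is 4.7 kcal/mol above the complex of the two partners, with N3-C5 at 2.47 Å (bond order 0.07), H7-N6 at 1.84 Å (0.09), O7-H7 at 0.98 Å (0.77).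

The next thing to know is the position of the top. According to the computed path, the transition state lies at 73% of the stretch of the path in which the bonds change. A point just beyond it lets us look at all three bonds again, and above all at H7, which stands between two atoms. There, at 75% of the stretch of the path in which the bonds change the electronic energy at B3LYP-D3(BJ)/def2-SVP in the gas phase is 18.8 kcal/mol above the complex of the two partners, with N3-C5 at 1.82 Å (bond order 0.53), H7-N6 at 1.21 Å (0.54), O7-H7 at 1.33 Å (0.35).

A single point says nothing about the whole course of the hydrogen transfer. Do the two bonds to H7 trade places as one event? Followed over the whole stretch, along the path H7-N6 and O7-H7 change together. The midpoints can be checked one at a time: H7-N6 reaches half of its change at 71% of the stretch of the path in which the bonds change, and O7-H7 reaches half of its change at 71% of that stretch. For the bond between the heavy atoms, N3-C5 reaches half of its change at 65% of that stretch.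

One question is left, the height. The path's own top corresponds to a 19.0 kcal/mol barrier in electronic energy above the complex of the two partners at B3LYP-D3(BJ)/def2-SVP in the gas phase. A sceptic asks for a second opinion on the same geometries, and the single-point energies yield a 24.3 kcal/mol barrier in electronic energy above the complex of the two partners at ωB97M-V/def2-TZVP//B3LYP-D3(BJ)/def2-SVP in the gas phase.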